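`[CH2:2]=[S+:1][O-:7].C/[CH:3]=[CH:6]\C(F)(F)F>>C[C@H:3]1[CH2:2][S:1][O:7][C@H:6]1C(F)(F)F`

`[CH2:2]=[S+:1][O-:7].C/[CH:3]=[CH:6]\c1cccc(C#N)c1>>C[C@H:3]1[CH2:2][S:1][O:7][C@H:6]1c1cccc(C#N)c1`

Taken from left to right as drawn, each of the two reactions is a 1,3-dipolar cycloaddition of a sulfine (a thiocarbonyl oxide) to an alkene.

The single change between the two reactions is the group on C6: a trifluoromethyl group in the trifluoromethyl member, a 3-cyanophenyl group in the 3-cyanophenyl member. On the left-hand side of each reaction stand two separate molecules. One is the sulfine `[CH2:2]=[S+:1][O-:7]`, common to both members, with a double bond C2-S1, a positive formal charge on S1 and a negative formal charge on O7. The other is an alkene with a double bond C3-C6: `C/[CH:3]=[CH:6]\C(F)(F)F` in the trifluoromethyl member, `C/[CH:3]=[CH:6]\c1cccc(C#N)c1` in the 3-cyanophenyl member. On the right-hand side stands one neutral molecule, `C[C@H:3]1[CH2:2][S:1][O:7][C@H:6]1C(F)(F)F` for the trifluoromethyl member and `C[C@H:3]1[CH2:2][S:1][O:7][C@H:6]1c1cccc(C#N)c1` for the 3-cyanophenyl member, whose ring of five atoms runs C2, C3, C6, O7, S1. Two bonds form, C2-C3 and O7-C6, and these close the ring. C2-S1 drops to a single bond, C3-C6 drops to a single bond, and the formal charges on S1 and O7 are gone. The changed group sits directly on C6, an atom whose bonds change, on both sides of each reaction. In the 3-cyanophenyl member a carbon of the phenyl ring is attached to C6, and the cyano group stands further off, at the meta position of that ring.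

Both reaction energies are defined alike: the difference between the separate, relaxed molecules of the two sides, with the left-hand side subtracted; only the level changes; the reaction energies stay electronic and in the gas phase; the four numbers rest on the structures optimised at B3LYP-D3(BJ)/def2-SVP; reaction energies are ranked with their signs, the more negative being the lower, and not ranked at 1.0 kcal/mol or less apart.

The reaction energies at B3LYP-D3(BJ)/def2-SVP are -45.8 kcal/mol (the trifluoromethyl member) and -44.7 kcal/mol (the 3-cyanophenyl member); the two differ by 1.1 kcal/mol, with the trifluoromethyl member the lower.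

At ωB97M-V/def2-TZVP, -35.3 kcal/mol is computed as the reaction energy of the trifluoromethyl member, -36.4 kcal/mol as that of the 3-cyanophenyl member, so that the 3-cyanophenyl member lies 1.1 kcal/mol lower.

On paper, the 3-cyanophenyl member's reaction forwards and the trifluoromethyl member's backwards add up to an exchange, whose energy is the 3-cyanophenyl member's reaction energy less the trifluoromethyl member's.

Between B3LYP-D3(BJ)/def2-SVP and ωB97M-V/def2-TZVP the shifts in reaction energy are +10.5 kcal/mol for the trifluoromethyl member, +8.3 kcal/mol for the 3-cyanophenyl member: the difference goes from +1.1 kcal/mol to -1.1 kcal/mol, a change of 2.2 kcal/mol.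

For 495 counted pairs from 378 reactions of the class, one reaction energy shifts by 8.2 kcal/mol and a pair's difference by 0.8 kcal/mol (median sizes); in eight pairs out of ten the difference changes by 1.7 kcal/mol at most; 384 pairs can be ranked at B3LYP-D3(BJ)/def2-SVP, and at ωB97M-V/def2-TZVP the ranking is unchanged in 328, reversed in 3 and lost, as too close, in 53; the pairs counted for the class include this pair.

If a further pair from the class is to be judged, take the difference at ωB97M-V/def2-TZVP to be its value at B3LYP-D3(BJ)/def2-SVP: within 1.7 kcal/mol of that value eight times out of ten; of the 384 ranked pairs the ranking survives in 328; a difference changes by 0.8 kcal/mol in the median, a reaction energy on its own shifts by 8.2 kcal/mol: at least twice as much; the 1.7 kcal/mol reflects how the differences scatter, not how accurate either level is.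

Held against that rule, this pair's difference changes by 2.2 kcal/mol, outside the rule's 1.7 kcal/mol; the lower member changes: the trifluoromethyl member at B3LYP-D3(BJ)/def2-SVP, the 3-cyanophenyl member at ωB97M-V/def2-TZVP.

How often such an estimate holds was counted on some computed cases of the class; for further cases it may hold less often.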